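`C[C@@H:4]1[CH:6]=[C:9](Br)[CH2:5][S:1]1(=O)=O>>C/[CH:4]=[CH:6]/[C:9](Br)=[CH2:5].O=[S:1]=O`

`C[Si](C)(C)O[C:9]1=[CH:6][C@@H:4](C)[S:1](=O)(=O)[CH2:5]1>>C[Si](C)(C)O[C:9](/[CH:6]=[CH:4]/C)=[CH2:5].O=[S:1]=O`

The pair shown is made of two reactions of a single class: each time, from left to right as drawn, a cheletropic loss of sulfur dioxide from a 3-sulfolene to a diene.

Both reactions have one molecule on the left-hand side and two on the right-hand side, and the same atoms carry the changes in each. On the left stands a five-membered ring of one sulfur atom and four carbon atoms. Its atoms, in ring sequence, are S1, C4, C6, C9 and C5; S1 bears two oxygen atoms, and C4 bears a methyl group. On the right stand sulfur dioxide, made of S1 and its two oxygen atoms, and an open-chain diene, whose chain reads C5, C9, C6, C4 and the methyl carbon. Two bonds break, C4-S1 and C5-S1, and no new pair of atoms is joined. C4-C6 rises to a double bond. C9-C5 rises to a double bond. C6-C9 drops to a single bond. The one changed group is the substituent on C9: a bromine atom in the bromo member, and a trimethylsiloxy group, bonded through its oxygen atom, in the trimethylsiloxy member. On both sides the group stands directly on C9, an atom whose bonds change. C9 is an end of both C6-C9 and C9-C5. On the left, C5 lies between C9 and S1.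

Structures are not part of the comparison: reactants and products are those optimised at B3LYP-D3(BJ)/def2-SVP for both levels; one definition serves both members: right-hand side less left-hand side, taken between the separate, relaxed molecules of the two sides; the four reaction energies are electronic energies, computed for the gas phase; lower means more negative or less positive, and a lower member is named only where the two differ by more than 1.0 kcal/mol.

The reaction energies at M06-2X/def2-TZVP are 14.5 kcal/mol (the bromo member) and 15.7 kcal/mol (the trimethylsiloxy member); the difference comes to 1.2 kcal/mol, and the lower value belongs to the bromo member.

At ωB97M-V/def2-TZVP the bromo member shows a reaction energy of 15.2 kcal/mol, the trimethylsiloxy member one of 16.6 kcal/mol: the bromo member is lower in reaction energy by 1.4 kcal/mol.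

The trimethylsiloxy member's reaction energy less the bromo member's equals the energy of an exchange on paper, in which the trimethylsiloxy member's reaction runs forwards and the bromo member's backwards.

On going from M06-2X/def2-TZVP to ωB97M-V/def2-TZVP the reaction energy of the bromo member shifts by +0.7 kcal/mol, the one of the trimethylsiloxy member by +0.9 kcal/mol; the difference between the two changes by 0.2 kcal/mol, from +1.2 kcal/mol to +1.4 kcal/mol.

For 438 counted pairs from 294 reactions of the class, the median sizes are 0.9 kcal/mol for the shift of a reaction energy and 0.2 kcal/mol for the change of a difference; in eight pairs out of ten the change stays at 0.5 kcal/mol or less; of 333 pairs with a lower member at M06-2X/def2-TZVP, that member is still the lower at ωB97M-V/def2-TZVP in 314, the other one in none, and the call is too close in 19; this pair was itself counted for the class.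

Given a further pair from this class, the difference at M06-2X/def2-TZVP is kept as the estimate at ωB97M-V/def2-TZVP, with 0.5 kcal/mol either way covering eight cases out of ten; the lower member stays the lower in 314 of 333 pairs that can be ranked; single reaction energies are shifted at least twice as much, 0.9 kcal/mol against 0.2 kcal/mol in the median; whether either level is right in itself, these counts do not say.

This pair: a change of 0.2 kcal/mol in the difference, within the 0.5 kcal/mol that covers eight pairs in ten; the ranking is the same both times: the bromo member lies lower at M06-2X/def2-TZVP and at ωB97M-V/def2-TZVP.

How often such an estimate holds was counted on some computed cases of the class; for further cases it may hold less often.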